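On the left stand two molecules. In the alkyne `[CH:4]#[C:6]OC` a methoxy group sits on C6, and C4, the other carbon of the triple bond, carries a hydrogen. In the borane `N#CCO[BH:8]OCC#N` B8 carries H8 and two oxygen atoms, and each of these oxygens leads through a methylene group to a cyano group. The labelled reaction is `CO[C:6]#[CH:4].N#CCO[BH:8]OCC#N>>CO/[CH:6]=[CH:4]/[B:8](OCC#N)OCC#N`. As drawn, from left to right, this step is a hydroboration of an alkyne by a free monomeric borane, boron and hydrogen adding to one side over four centres. In the product `CO/[CH:6]=[CH:4]/[B:8](OCC#N)OCC#N`, C6 carries the methoxy group and the former H8, C4 carries B8 and its own hydrogen, and B8 keeps both oxygen atoms. Two bonds form, C4-B8 and C6-H8, and B8-H8 breaks. C4-C6 is drawn triple on the left and double on the right. B8 is bonded to three atoms on each side of the arrow: two oxygens and H8 on the left, two oxygens and C4 on the right. The carbon with the methoxy group thus receives H8, and the other carbon receives boron. Three things are open: the height of the barrier, the place of the transition state, and the sequence of the bond changes.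

For the numbers, unless something else is named, an energy here is an electronic energy at B3LYP-D3(BJ)/def2-SVP in the gas phase, and a barrier is counted from the complex of the two partners. In addition, bond orders are Wiberg bond orders in the IAO basis and charges are IAO charges. The path runs in one stage. Along it, the atoms to look at are C4, B8, C6 and H8. 26% into the stretch of the path in which the bonds change, the electronic energy at B3LYP-D3(BJ)/def2-SVP in the gas phase stands at 13.9 kcal/mol above the complex of the two partners; C4-B8 is 1.93 Å long (bond order 0.42), C6-H8 is 2.37 Å long (0.00), B8-H8 is 1.21 Å long (0.93).

How high is the saddle point on this path? The calculation gives a 19.9 kcal/mol barrier in electronic energy above the complex of the two partners at B3LYP-D3(BJ)/def2-SVP in the gas phase. Beside it stands a 19.6 kcal/mol barrier in electronic energy above the complex of the two partners at ωB97M-V/def2-TZVP//B3LYP-D3(BJ)/def2-SVP in the gas phase. Where on the path does the transition state lie? The transition state lies at 49% of the stretch of the path in which the bonds change. How far have the bond changes come there? Judged by how far the bond changes have come at the transition state, 35% on average (under 40% early, over 60% late), the transition state is early; the per cent of the stretch says where it lies on the way, which is another measure. How does C4-B8 stand there against C6-H8 and B8-H8? At the transition state, C4-B8 is further along than C6-H8, and at the transition state, C4-B8 is further along than B8-H8.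

Do the bonds change together or one after the other? Along the path C4-B8 changes before C6-H8, and along the path C4-B8 changes before B8-H8. At what point of the stretch does each bond reach its midpoint? C4-B8 reaches half of its change at 37% of the stretch of the path in which the bonds change, C6-H8 reaches half of its change at 58% of that stretch, and B8-H8 reaches half of its change at 57% of that stretch.

The bonds at H8 and C4-B8 are again the ones to look at. 97% into the stretch of the path in which the bonds change, the electronic energy at B3LYP-D3(BJ)/def2-SVP in the gas phase stands at 21.4 kcal/mol below the complex of the two partners; C4-B8 is 1.55 Å long (bond order 0.96), C6-H8 is 1.11 Å long (0.89), B8-H8 is 2.13 Å long (0.03). At 97% of that stretch the path is not yet at its end: the energy there lies 34.0 kcal/mol above the minimum at the product end of the path. Computed for the step is a reaction energy in electronic energy between the minima at the two ends of the path at B3LYP-D3(BJ)/def2-SVP in the gas phase that comes to -55.4 kcal/mol.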